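Read the drawn step from left to right: `C[C:1]#[N+:3][CH-:8]/[CH:10]=[C:7](/[N+](=O)[O-])[CH3:2]>>C/[CH:1]=[N:3]/[CH:8]=[CH:10]\[C:7]([N+](=O)[O-])=[CH2:2]`. C1 carries a methyl group and no hydrogen, and it is tied to N3 by a triple bond. N3 bears a formal plus charge, and C8, its other neighbour, bears a formal minus charge. C8 has one hydrogen and is joined to C10, which also has one hydrogen and is doubly bonded to C7. C7 carries the nitro group and also C2, a methyl carbon, and H2 is one of the three hydrogens on C2. On the right side of the drawing, the former H2 sits on C1 and C2 is a methylene end. So H2-C1 forms and H2-C2 breaks. C2-C7 rises to a double bond, and so does C10-C8, while C7-C10 drops to a single bond. N3-C1, drawn triple on the left, is drawn double on the right. The nitro group stays on C7.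

The step drawn here, read from left to right, is a [1,6] shift of hydrogen from a methyl group, cis to the dipole on the far carbon of the vinyl group, to the nitrile carbon of a C-vinyl nitrile ylide, giving a 2-azatriene.

The saddle point of this step and the minima on both sides were optimised at B3LYP-D3(BJ)/def2-SVP in gas phase, and each other level is a single point on those same structures. How high is the climb for H2 on its way from C2 to C1? How far apart do the levels put that number? And where does the product end up in energy relative to the reactant?

Unless the sentence names something else, read every energy as electronic energy at B3LYP-D3(BJ)/def2-SVP in the gas phase and every barrier as measured from the minimum at the reactant end of the path.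

Take the other levels one functional after another. The first keeps the basis set of the geometry's own level. With B3LYP-D3(BJ)/def2-SVP as the reference, B3LYP/def2-SVP//B3LYP-D3(BJ)/def2-SVP gives a barrier, counted from the minimum at the reactant end of the path, that is 1.6 kcal/mol higher, in electronic energy in the gas phase. The next brings a new functional and a new basis set at once. With B3LYP-D3(BJ)/def2-SVP as the reference, M06-2X/6-311+G(d,p)//B3LYP-D3(BJ)/def2-SVP gives a barrier, counted from the minimum at the reactant end of the path, that is 1.3 kcal/mol higher, in electronic energy in the gas phase. A third functional, with another basis set again, comes at the end. With B3LYP-D3(BJ)/def2-SVP as the reference, PBE0-D3(BJ)/def2-TZVP//B3LYP-D3(BJ)/def2-SVP gives a barrier, counted from the minimum at the reactant end of the path, that is 1.4 kcal/mol lower, in electronic energy in the gas phase.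

Now the heights themselves for the move of H2, with the other levels in the same order. With the saddle point and the minima on both sides kept as optimised at B3LYP-D3(BJ)/def2-SVP, the barrier in electronic energy above the minimum at the reactant end of the path in the gas phase comes to 12.9 kcal/mol at B3LYP-D3(BJ)/def2-SVP, 14.5 kcal/mol at B3LYP/def2-SVP, 14.2 kcal/mol at M06-2X/6-311+G(d,p) and 11.5 kcal/mol at PBE0-D3(BJ)/def2-TZVP.

That leaves the other end of the path, the product measured against the reactant. The geometry's own level puts the pair at a reaction energy of -17.7 kcal/mol in electronic energy between the minima at the two ends of the path at B3LYP-D3(BJ)/def2-SVP in the gas phase. Next comes a reaction energy of -17.6 kcal/mol in electronic energy between the minima at the two ends of the path at B3LYP/def2-SVP//B3LYP-D3(BJ)/def2-SVP in the gas phase. The remaining two entries are a reaction energy of -22.0 kcal/mol in electronic energy between the minima at the two ends of the path at M06-2X/6-311+G(d,p)//B3LYP-D3(BJ)/def2-SVP in the gas phase and a reaction energy of -18.4 kcal/mol in electronic energy between the minima at the two ends of the path at PBE0-D3(BJ)/def2-TZVP//B3LYP-D3(BJ)/def2-SVP in the gas phase.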